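`O=[C:2]1[CH:3]=[C:4](Cl)[C@@H:1]1c1ccco1`

A chlorine on C4, a furan ring on C1 and a carbonyl oxygen on C2: those are the groups you can read off the reacting atoms in `O=[C:2]1[CH:3]=[C:4](Cl)[C@@H:1]1c1ccco1>>O=[C:2]=[CH:3]/[C:4](Cl)=[CH:1]/c1ccco1`. The step drawn here, read from left to right, is an electrocyclic ring opening of a cyclobutenone to a vinylketene.

What does the starting molecule look like? You have a four-membered ring of carbon atoms, with C1, C2, C3 and C4 in ring order and C4 joined back to C1. C2 is the carbonyl carbon. C3 carries one hydrogen and is joined to C4 by the double bond of the ring. C4 carries the chlorine. C1 is the saturated ring atom: it carries one hydrogen and the furan ring, which is attached through the carbon next to the furan oxygen. With four different neighbours, C1 is a stereocentre, and its configuration is drawn.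

Which bonds change? Four, and all of them belong to the ring. C2-C1 breaks, and no bond forms between atoms that were apart. C2-C3 rises to a double bond. C4-C1 rises to a double bond. C3-C4 drops to a single bond.

What is new in the product? The ring is gone, and you now have an open chain running C2, C3, C4, C1. C2 bears two double bonds, one to its oxygen and one to C3, and that is the ketene end of the chain. C4 bears its chlorine on the new double bond to C1. C1 bears its hydrogen and the furan ring and is no longer a stereocentre. As drawn, the furan ring and C3 stand on opposite sides of that double bond.

B3LYP-D3(BJ)/def2-SVP, gas phase, for energies, geometries and harmonic frequencies alike; in this class one molecule passes through the saddle point, and both barriers count from the minimum at the reactant end of the path. The energy that vibrations keep at absolute zero, the zero-point energy, differs between starting point and saddle point: that difference is added. In electronic energy 16.6 kcal/mol, with zero-point energy 15.1 kcal/mol: this reaction's correction comes to -1.5 kcal/mol. Over 96 counted reactions of the class: a median of -1.6 kcal/mol, -1.8 kcal/mol to -1.4 kcal/mol for four in five. For a further reaction of the class: its electronic barrier less 1.6 kcal/mol, margin 0.2 kcal/mol: enough in at least four of five counted reactions. What the median correction gives here, 15.0 kcal/mol, misses the computed 15.1 kcal/mol by 0.1 kcal/mol: inside the margin.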